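Notes to self on the ring closure of `C/C=C\CN=C=N` to `[H]/N=C1/C(C)C2CN12`. On seeing the structures, the forecaster thought of an alkene adding across a nitrogen-carbon double bond within one molecule. The labelled reaction is `C/[CH:8]=[CH:7]\C[N:6]=[C:3]=N>>[H]/N=[C:3]1\[N:6]2C[CH:7]2[CH:8]1C`. As drawn, C8-C3 forms and C7-N6 forms. The product has a three-membered ring and a four-membered ring that share one edge, with N6 on that shared edge.

The reasoning, kept short. The forecaster reasoned that building this fused pair of small rings should be costly, and it expected the cost to show up already while the bonds close. It started from what it thought an ordinary addition of this type would cost, and it reasoned that the fused bicycle would add to that. On the distances, the forecaster argued that C7 and N6 are already tied close by the methylene link, so it expected their gap at the saddle point to be the shorter one. C8 and C3 were expected to approach across open space and to stand wider apart. On the position of the saddle point, the forecaster judged that an energetically costly product should push it toward the product side. It also reasoned that the remaining separations would keep it from being late, so it guessed central.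

Now the computed geometry. The reacting atoms form a ring of four atoms at the saddle point, and the mode across it has a single imaginary frequency of 623i cm-1. The optimised saddle point has a C8-C3 distance of 1.77 Å at the transition state. The forecast of 2.15 Å for C8-C3 is 0.38 Å longer than the calculated value. For reference, this contact ends as a C8-C3 distance of 1.53 Å at the product end of the path. The other new contact shows a C7-N6 distance of 2.17 Å at the transition state. About that second distance: the forecast of 1.95 Å for C7-N6 is 0.22 Å shorter than the calculated value.

How far along are the bonds? A convention to note down: by bond order is meant the Wiberg bond order in the IAO basis, by charge the IAO charge, at B3LYP-D3(BJ)/def2-SVP. In these terms, C8-C3 has made 61% of its change in bond order at the transition state, and C7-N6 has made 28% of its change in bond order. The other two bonds of the four-atom ring show a bond order of 1.27 for C7-C8 and a bond order of 1.48 for N6-C3. Averaged, the two forming bonds have made 45% of their change in bond order on average. As to where the saddle point sits on the path, the blind forecast that the transition state would be central holds: the transition state is central.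

Energies come at the end. Convention for these: the level is ωB97M-V/def2-TZVP//B3LYP-D3(BJ)/def2-SVP in the gas phase and the energies are given in electronic energy, unless something else is named; a barrier is counted from the minimum at the reactant end of the path. The two ends of the path are separated by a reaction energy of 16.7 kcal/mol in electronic energy between the minima at the two ends of the path at ωB97M-V/def2-TZVP//B3LYP-D3(BJ)/def2-SVP in the gas phase. The calculation finds a barrier in electronic energy above the minimum at the reactant end of the path at ωB97M-V/def2-TZVP//B3LYP-D3(BJ)/def2-SVP in the gas phase that comes to 56.9 kcal/mol. The blind forecast of 42.0 kcal/mol for the barrier in electronic energy above the minimum at the reactant end of the path at ωB97M-V/def2-TZVP//B3LYP-D3(BJ)/def2-SVP in the gas phase lies 14.9 kcal/mol under the calculated value.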